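In `CC(C)(C)O[C:7]1=[CH:3][CH2:9][S:6](=O)(=O)[C@@H:1]1C>>CC(C)(C)O/[C:7](=[CH:1]\C)[CH:3]=[CH2:9].O=[S:6]=O` the bonds to break are C1-S6 and C9-S6, and the atoms that gain bond order are already neighbours: C1-C7 rises to a double bond and C3-C9 rises to a double bond, while C7-C3 drops to a single bond. As drawn, from left to right, this step is a cheletropic loss of sulfur dioxide from a 3-sulfolene to a diene.

Reactant first, as drawn. It is a neutral five-membered ring of C1, C7, C3, C9 and S6, with S6 as a sulfone sulfur: two oxygens on it, plus C1 and C9 as its ring neighbours. C7=C3 is the one ring double bond. C7 carries the tert-butoxy group through its oxygen, and that oxygen is the one substituent on the alkene part of the ring. C3 carries a single hydrogen. C9 is a plain methylene between C3 and S6. C1 carries a methyl group and a hydrogen, and sits between S6 and C7; it is the one stereocentre in the molecule, with its configuration given in the drawing.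

Now the products. Sulfur dioxide is S6 with its two oxygens, bonded to neither carbon. The other product is an open-chain diene: C9 is now a terminal methylene end, C3 is the inner carbon with its hydrogen, C7 still bears the tert-butoxy oxygen, and C1 is an alkene carbon bearing its hydrogen and methyl group, with the geometry of that double bond fixed in the drawing.

Barriers from the reactant at its lowest located minimum, in electronic energy, in the gas phase, on geometries optimised at B3LYP-D3(BJ)/def2-SVP. The barrier of this step: 18.6 kcal/mol at B3LYP/def2-SVP; 17.6 kcal/mol at B3LYP-D3(BJ)/def2-SVP; the move, -1.0 kcal/mol. Among the 477 steps of its class computed alike the median move is 0.0 kcal/mol; between -1.0 kcal/mol and +1.1 kcal/mol lie eight of ten: this step lies at the lower edge of that span. Between B3LYP/def2-SVP and B3LYP-D3(BJ)/def2-SVP the class's median move is small, 0.0 kcal/mol: on a next step of this class computed alike it is the allowance that counts: 1.1 kcal/mol around the barrier at B3LYP/def2-SVP with the median added, as in eight of ten or more of these steps. Held against this step: the sum, 18.6 kcal/mol, lies 1.0 kcal/mol from the barrier at B3LYP-D3(BJ)/def2-SVP, 17.6 kcal/mol: inside the allowance. On the same geometries the more reliable ωB97M-V/def2-TZVP gives this step a barrier of 32.4 kcal/mol.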